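Read off the drawing, a methyl group sits on each of the two carbons that react in `[H]/N=[CH:4]\C.C=[C:2](C)[NH2:3]>>C=[CH:2]C.[H]/N=[C:4](\C)[NH2:3]`. Sorted by what happens to the bonds, this step stands with steps that start from two molecules, from a public data set, recomputed alike, in which likewise a carbon-hydrogen bond forms, a carbon-nitrogen bond forms, a carbon-hydrogen bond breaks and a carbon-nitrogen bond breaks. The class takes in which changing bonds share an atom and leaves out all else in a structure; in size the members go up to 9 non-hydrogen atoms. One reactant is an imine: C4 bears, beside its methyl group, the hydrogen H4 and a double bond to a nitrogen that carries one hydrogen of its own. The other reactant is an enamine: C2 bears, beside its methyl group, a double bond to a terminal methylene carbon and the amino group, whose nitrogen is N3. All the molecules are drawn neutral. H4 and the amino group trade places between the two carbons in the same step: C4-H4 breaks and C2-H4 forms, and C2-N3 breaks and N3-C4 forms. At the saddle point C2, N3, C4 and H4 form a ring of four atoms. The new C2-H4 bond gives propene, with C2 now bearing the methyl group, the former H4 and the double bond to the methylene carbon; the new N3-C4 bond gives an amidine, with C4 now bearing the methyl group, the amino group and the double bond to nitrogen. On geometries from B3LYP-D3(BJ)/def2-SVP throughout: electronic energies in the gas phase, with barriers from the separated molecules. 76.6 kcal/mol at M06-2X/def2-TZVP, 77.6 kcal/mol at ωB97M-V/def2-TZVP: this step's barrier moves by +1.0 kcal/mol between the two. The 60 steps of its class computed alike show +1.0 kcal/mol in the median for that change, eight of ten between -0.5 kcal/mol and +1.5 kcal/mol: this step lies inside that span. The class's median move, +1.0 kcal/mol, is smaller than the allowance, so it is the allowance that counts; for a next step of this class computed alike, add the class's median to its barrier at M06-2X/def2-TZVP and allow 1.5 kcal/mol either way for the barrier at ωB97M-V/def2-TZVP: it held in eight of ten or more of these steps. Left as it stands, this step's 76.6 kcal/mol at M06-2X/def2-TZVP lies 1.0 kcal/mol from its barrier at ωB97M-V/def2-TZVP; adding the median gives 77.6 kcal/mol and leaves 0.0 kcal/mol: within the allowance. The 60 steps counted include this step.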